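Here is the drawing: `[CH2:4]=[N+:7]=[N-:9].C[C:6]#[C:5]c1cccnc1>>C[C:6]1=[C:5](c2cccnc2)[N:9]=[N:7][CH2:4]1`. I read the groups off it. C6 carries a methyl group. C5 carries the pyridyl ring. C4 is a methylene end with two hydrogens, bonded to N7. N7 bears the plus charge and N9, at the far end, bears the minus charge.

Now the bonds. C4-C6 forms. N9-C5 forms. C4-N7 drops to a single bond, and C6-C5 goes from triple to double as drawn. N7 and N9 stay joined, so a ring of five atoms closes.

As drawn, from left to right, this step is a 1,3-dipolar cycloaddition of a diazo compound to an alkyne.

What would one guess from this alone? The forecaster reasoned that the pyridyl ring should lower the alkyne orbital energies and help the reaction. The methyl group on C6 was expected to push the other way. The forecaster judged the alkyne internal and only modestly activated. It expected a barrier at the typical level for such additions, a little below that of a plain disubstituted alkyne. The forecaster reasoned that the product keeps two hydrogens on C4 and would be less stabilised than its tautomer. It still expected a strongly exothermic step because the triple bond would become part of a conjugated ring.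

Now I need an energy. Unless something else is named, barriers are counted from the separated molecules and given in electronic energy, in the gas phase, at ωB97M-V/def2-TZVP//B3LYP-D3(BJ)/def2-SVP. The calculation gives a 19.0 kcal/mol barrier above the separated molecules, in electronic energy at ωB97M-V/def2-TZVP//B3LYP-D3(BJ)/def2-SVP in the gas phase. On the height of the climb, the blind forecast of 15.0 kcal/mol for the barrier in electronic energy above the separated molecules at ωB97M-V/def2-TZVP//B3LYP-D3(BJ)/def2-SVP in the gas phase was 4.0 kcal/mol too low.

I keep the geometries and change only the level. One set of structures, the saddle point and the minima on both sides as optimised at B3LYP-D3(BJ)/def2-SVP, gives a barrier in electronic energy above the separated molecules in the gas phase of 15.3 kcal/mol at B3LYP-D3(BJ)/def2-SVP, 20.4 kcal/mol at M06-2X/def2-TZVP, 19.0 kcal/mol at ωB97X-D/6-311+G(d,p), 18.6 kcal/mol at ωB97X-D/def2-SVP and 19.0 kcal/mol at ωB97M-V/def2-TZVP. I compare each with the geometry's own level, one at a time. In electronic energy in the gas phase, the change from B3LYP-D3(BJ)/def2-SVP to M06-2X/def2-TZVP//B3LYP-D3(BJ)/def2-SVP raises the barrier, counted from the separated molecules, by 5.1 kcal/mol. Next, in electronic energy in the gas phase, the change from B3LYP-D3(BJ)/def2-SVP to ωB97X-D/6-311+G(d,p)//B3LYP-D3(BJ)/def2-SVP raises the barrier, counted from the separated molecules, by 3.7 kcal/mol. Then, in electronic energy in the gas phase, the change from B3LYP-D3(BJ)/def2-SVP to ωB97X-D/def2-SVP//B3LYP-D3(BJ)/def2-SVP raises the barrier, counted from the separated molecules, by 3.3 kcal/mol.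

I swap the medium last, and I take one solvent at a time. At B3LYP-D3(BJ)/def2-SVP, in electronic energy, a conductor-like polarizable continuum model of acetonitrile in place of the gas phase moves the barrier, counted from the separated molecules, by 0.1 kcal/mol: the two values count as about the same. I switch the model for that solvent: at B3LYP-D3(BJ)/def2-SVP, in electronic energy, the SMD (solvation model based on density) continuum model of acetonitrile in place of the gas phase moves the barrier, counted from the separated molecules, by 0.7 kcal/mol: the two values count as about the same. On to the second solvent: at B3LYP-D3(BJ)/def2-SVP, in electronic energy, a conductor-like polarizable continuum model of toluene in place of the gas phase moves the barrier, counted from the separated molecules, by 0.1 kcal/mol: the two values count as about the same. Its other model comes next: at B3LYP-D3(BJ)/def2-SVP, in electronic energy, the SMD (solvation model based on density) continuum model of toluene in place of the gas phase moves the barrier, counted from the separated molecules, by 0.1 kcal/mol: the two values count as about the same.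

Where does the step lead?

I start with a reaction energy that comes to -47.7 kcal/mol between the minima at the two ends of the path, in electronic energy at B3LYP-D3(BJ)/def2-SVP in the gas phase. I move on to a reaction energy that comes to -51.7 kcal/mol between the minima at the two ends of the path, in electronic energy at ωB97M-V/def2-TZVP//B3LYP-D3(BJ)/def2-SVP in the gas phase. I finish with a reaction energy that comes to -55.3 kcal/mol between the separate, relaxed molecules of the two sides, in electronic energy at ωB97M-V/def2-TZVP//B3LYP-D3(BJ)/def2-SVP in the gas phase. The blind forecast of -45.0 kcal/mol for the reaction energy in electronic energy between the separate, relaxed molecules of the two sides at ωB97M-V/def2-TZVP//B3LYP-D3(BJ)/def2-SVP in the gas phase was 10.3 kcal/mol too high.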